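`C=C/[CH:1]=[CH:3]\[CH:5]=[CH:6]/[CH2:9]C(F)(F)F>>C=C[CH2:1]/[CH:3]=[CH:5]\[CH:6]=[CH:9]\C(F)(F)F`

`C=C/[CH:1]=[CH:3]\[CH:5]=[CH:6]/[CH2:9]c1ccco1>>C=C[CH2:1]/[CH:3]=[CH:5]\[CH:6]=[CH:9]\c1ccco1`

As drawn, from left to right, either reaction is a [1,5]-sigmatropic hydrogen shift.

The single change between the two structures is the group on C9. The trifluoromethyl member has a carbon bearing three fluorines there, and the 2-furyl member has a five-membered ring of four carbons and one oxygen, joined through the ring carbon next to the oxygen. The rest of the two molecules is drawn alike. Each reactant is an open chain with three conjugated carbon-carbon double bonds: a terminal vinyl group on C1, a double bond C3-C1, a single bond C5-C3, a double bond C6-C5, and then C9, a methylene carbon that holds H9 and the varied group. In both reactions the H9-C9 bond breaks and the H9-C1 bond forms, so H9 passes from one end of the five-carbon stretch C1, C3, C5, C6, C9 to the other. C3-C1 and C6-C5 each drop to a single bond, while C5-C3 and C9-C6 each rise to a double bond. The varied group is bonded directly to C9, an atom of the bond that breaks. Each product has C1 as a methylene carbon holding the former H9 and the vinyl group, and a conjugated diene running from C3 to C9, with the trifluoromethyl group or the 2-furyl ring on C9.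

The level B3LYP-D3(BJ)/def2-SVP and the gas phase apply to every barrier here; the zero of both barriers is the reactant at its lowest located minimum; both kinds of energy rest on the geometries computed at B3LYP-D3(BJ)/def2-SVP, and the harmonic frequencies are computed there too; two barriers that lie 1.0 kcal/mol or less apart count as too close to call; a zero-point-corrected energy holds the electronic energy and the zero-point energy of the harmonic vibrations.

The barriers in electronic energy are 40.3 kcal/mol for the trifluoromethyl member and 35.2 kcal/mol for the 2-furyl member: the two lie 5.1 kcal/mol apart, and the 2-furyl member has the lower barrier.

The trifluoromethyl member comes to a barrier of 36.8 kcal/mol in the zero-point-corrected energy, the 2-furyl member to one of 31.8 kcal/mol: the 2-furyl member has the lower barrier, by 5.0 kcal/mol.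

The change from electronic energy to the zero-point-corrected energy moves the trifluoromethyl member's barrier by -3.5 kcal/mol and the 2-furyl member's by -3.4 kcal/mol; with its sign, as the 2-furyl member's barrier less the trifluoromethyl member's, the gap reads -5.1 kcal/mol and then -5.0 kcal/mol: a move of 0.1 kcal/mol.

Across 146 counted pairs of 105 reactions in this class, 3.0 kcal/mol is the median size of a barrier's move and 0.1 kcal/mol that of a gap's; eight of ten gaps move by 0.2 kcal/mol or less; among the 58 pairs with a called gap in electronic energy the order is the same in the zero-point-corrected energy for 56, the other way round for none and too close to call for 2; this pair is one of those counted.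

For a further pair of this class, the gap in the zero-point-corrected energy is usually found within 0.2 kcal/mol of the gap in electronic energy; a barrier by itself moves by 3.0 kcal/mol in the median, at least twice as far as a gap (0.1 kcal/mol); what is counted is what the change of the kind of energy does to a pair's gap, not the error of the harmonic treatment.

With 0.1 kcal/mol, the move of this pair's gap lies within the allowance of 0.2 kcal/mol; the pair's order holds: the 2-furyl member has the lower barrier in electronic energy and in the zero-point-corrected energy.

How often such an estimate holds was counted on some computed cases of the class; for further cases it may hold less often.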